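In `FC(F)(F)/[CH:3]=[CH:2]/[CH:8]=[CH2:9].c1cncc(C[CH:4]=[O:5])c1>>FC(F)(F)[C@@H:3]1[CH:2]=[CH:8][CH2:9][O:5][C@H:4]1Cc1cccnc1`, C3 carries the trifluoromethyl group and sits at one end of the diene. C9 at the other end is an unsubstituted methylene end. The partner, `[O:5]=[CH:4]Cc1cccnc1`, is an aldehyde whose carbonyl carbon C4 is joined through a methylene link to a pyridine ring. Two bonds form, C3-C4 and C9-O5, and the reacting atoms form a ring of six atoms at the transition state. C4-O5 drops to a single bond, C3-C2 and C8-C9 do likewise, and C2-C8 rises to a double bond.

Only the group on C3 varies, and it stands directly on a carbon that takes up a new bond. In the hydrogen member, `[CH2:3]=[CH:2][CH:8]=[CH2:9]`, C3 is a methylene end. The fluoro, chloro and bromo members place a halogen atom on C3, as in `C=C/C=C/F`. The methyl and trifluoromethyl members attach through carbon, and the nitro member, `C=C/C=C/[N+](=O)[O-]`, attaches through a nitrogen with a formal positive charge.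

The forecaster reasoned that the carbonyl was the electron-poor partner and that a richer diene should lower the barrier. It expected the methyl member to have the lowest barrier, with the hydrogen member next as the neutral reference. The forecaster thought that fluorine would lie closest to hydrogen. Chlorine and then bromine should come a little above it as donation weakened and size at C3 grew. The forecaster judged that the nitro group would work against the reaction, yet conjugation with the diene should give it some relief. The nitro member was expected to be slow but not the slowest. The forecaster reasoned that the trifluoromethyl group would withdraw inductively, offer no conjugative relief and take up room at C3. It expected that member to have the highest barrier.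

The level is ωB97M-V/def2-TZVP//B3LYP-D3(BJ)/def2-SVP in the gas phase, the energies are given in electronic energy and a barrier is counted from the separated molecules, unless something else is named. The members are compared by their exo transition states, and the endo ones are left out.

Now the barriers. The blind forecast that the barriers would rise in the order the methyl member, the hydrogen member, the fluoro member, the chloro member, the bromo member, the nitro member and the trifluoromethyl member does not hold: in rising order of the barrier in electronic energy above the separated molecules at ωB97M-V/def2-TZVP//B3LYP-D3(BJ)/def2-SVP in the gas phase: the nitro member, 21.3 kcal/mol; the bromo member, 23.7 kcal/mol, and the chloro member, 24.0 kcal/mol, and the trifluoromethyl member, 24.3 kcal/mol, and the hydrogen member, 24.5 kcal/mol, and the fluoro member, 24.7 kcal/mol, about the same; the methyl member, 25.8 kcal/mol. The series spans a range of 4.5 kcal/mol between the lowest and the highest value of the barrier in electronic energy above the separated molecules at ωB97M-V/def2-TZVP//B3LYP-D3(BJ)/def2-SVP in the gas phase in the series.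

One quantity to set beside these is the carbon-carbon distance at the saddle point. In rising order of the length of C3-C4 at the transition state: the fluoro member, 2.04 Å, and the hydrogen member, 2.05 Å, about the same; the chloro member, 2.09 Å, and the methyl member, 2.09 Å, and the bromo member, 2.10 Å, about the same; the trifluoromethyl member, 2.14 Å, and the nitro member, 2.15 Å, about the same.

Does the C3-C4 distance at the transition state go along with the barrier?

Among the seven members, in six of the eight pairs that differ in both, the lower barrier in electronic energy above the separated molecules at ωB97M-V/def2-TZVP//B3LYP-D3(BJ)/def2-SVP in the gas phase goes with the longer C3-C4 distance at the transition state, in the other two with the shorter; in three further pairs the barrier differs though that distance does not.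

Now the carbon-oxygen distance. The optimised structures have C9-O5 measuring 1.94 Å at the transition state of the nitro member and C9-O5 measuring 2.03 Å at the transition state of the fluoro member.

How evenly do the two new bonds change? By bond order is meant the Wiberg bond order in the IAO basis, by charge the IAO charge, at B3LYP-D3(BJ)/def2-SVP. The calculation assigns a synchronicity of 0.98 at the transition state of the nitro member, and beside it stands a synchronicity of 0.88 at the transition state of the fluoro member. For the nitro member in particular, C9-O5 and C3-C4 are about equally far along at the transition state of the nitro member, and the two forming bonds have made 42% of their change in bond order on average at the transition state of the nitro member. Over the whole series, the transition state is central in all seven members.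

The remaining quantity belongs to the atom that carries the group. In rising order of the charge on C3 at the reactant end of the path: the hydrogen member, -0.30 e; the trifluoromethyl member, -0.21 e, and the bromo member, -0.20 e, about the same; the chloro member, -0.15 e; the methyl member, -0.12 e; the nitro member, -0.09 e; the fluoro member, 0.14 e. Across the series the barrier in electronic energy above the separated molecules at ωB97M-V/def2-TZVP//B3LYP-D3(BJ)/def2-SVP in the gas phase shows no usable straight-line relation with the charge on C3 at the reactant end of the path.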